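`CCC[C:5]#[N+:3][S-:2].c1csc([CH:1]=[CH2:9])n1>>CCC[C:5]1=[N:3][S:2][C@@H:1](c2nccs2)[CH2:9]1`

`CCC[C:5]#[N+:3][S-:2].C1CC1[CH:1]=[CH2:9]>>CCC[C:5]1=[N:3][S:2][C@@H:1](C2CC2)[CH2:9]1`

One class holds both reactions shown: taken from left to right as drawn, either one is a 1,3-dipolar cycloaddition of a nitrile sulfide to an alkene.

In both the thiazol-2-yl member and the cyclopropyl member, the left-hand side holds the same nitrile sulfide: a propyl group on C5, then a linear chain of C5, N3 and S2, with a formal positive charge on N3 and a formal negative charge on S2. Its partner in each case is an alkene with a methylene end at C9 and one substituent at C1. The right-hand side of each reaction is a single molecule with a five-membered ring and no formal charges. That ring runs through C5, N3, S2, C1 and C9. Two new bonds close it: C5-C9 and S2-C1. C5-N3, a triple bond on the left-hand side, is a double bond on the right-hand side, and C9-C1 drops to a single bond. The thiazol-2-yl group is a five-membered ring holding one sulfur and one nitrogen, bound through the ring carbon between those two; the cyclopropyl group is a three-membered carbon ring. This one changed group stands directly on C1, an atom whose bonds change: an alkene carbon on the left-hand side, and on the right-hand side a ring carbon bonded to S2 and C9.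

Either member's reaction energy is a difference between the separate, relaxed molecules of the two sides: right-hand side less left-hand side; reactants and products keep the structures optimised at B3LYP-D3(BJ)/def2-SVP, at whichever level their energy is computed; lower means further towards the negative; at 1.0 kcal/mol or less apart, two reaction energies are too close to call; gas phase and electronic energy are common to the four reaction energies. For the reaction energy at B3LYP-D3(BJ)/def2-SVP the calculation returns -42.0 kcal/mol for the thiazol-2-yl member and -43.8 kcal/mol for the cyclopropyl member, so that the cyclopropyl member lies 1.8 kcal/mol lower. At ωB97M-V/def2-TZVP the thiazol-2-yl member shows a reaction energy of -48.9 kcal/mol, the cyclopropyl member one of -50.3 kcal/mol; the two differ by 1.4 kcal/mol, with the cyclopropyl member the lower. Subtracting the thiazol-2-yl member's reaction energy from the cyclopropyl member's gives the energy of a formal exchange: the cyclopropyl member's reaction forwards, the thiazol-2-yl member's backwards. The shifts from B3LYP-D3(BJ)/def2-SVP to ωB97M-V/def2-TZVP are -6.9 kcal/mol (the thiazol-2-yl member) and -6.5 kcal/mol (the cyclopropyl member); the difference was -1.8 kcal/mol and becomes -1.4 kcal/mol: a change of 0.4 kcal/mol. For this class the count runs over 1,131 pairs, which draw on 621 reactions: by size, reaction energies shift by 7.4 kcal/mol in the median and differences change by 0.5 kcal/mol; eight in ten differences change by no more than 1.1 kcal/mol; for the 879 pairs that can be ranked at B3LYP-D3(BJ)/def2-SVP, the ranking at ωB97M-V/def2-TZVP is the same in 798, reversed in none and too close to call in 81; that count includes this pair. On a further pair from this class, take the difference at ωB97M-V/def2-TZVP to be its value at B3LYP-D3(BJ)/def2-SVP: within 1.1 kcal/mol of that value eight times out of ten; in 798 of the 879 ranked pairs the lower member stays the same; the 0.5 kcal/mol of a difference compares with 7.4 kcal/mol for a reaction energy on its own: at least double; agreement between the two settings is counted; the accuracy of either level is a separate matter. This pair: a change of 0.4 kcal/mol in the difference, within the 1.1 kcal/mol that covers eight pairs in ten; the ranking is the same both times: the cyclopropyl member lies lower at B3LYP-D3(BJ)/def2-SVP and at ωB97M-V/def2-TZVP.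

How often such an estimate holds was counted on some computed cases of the class; for further cases it may hold less often.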